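Look at `C/[N:7]=[C:5](N)/[N:6]=[CH:4]\[CH2:9]C>>C[N:7]([C:5](N)=[N+:6]=[CH-:4])[CH2:9]C` and start with the groups around the reacting atoms. On the left, C4 carries a hydrogen and an ethyl group, joined through its methylene end, C9. C4 is double-bonded to N6, N6 is singly bonded to C5, and C5 carries an amino group and a double bond to N7, which bears a methyl group. On the right, the ethyl group sits on N7 and C4 keeps its hydrogen alone. The chain now ends in a carbon with a formal minus charge, next to N6 with a formal plus charge. So C9-N7 forms and C9-C4 breaks, while C5-N7 drops to a single bond and C5-N6 rises to a double bond. You can trace all of that with a pencil. Can you also trace what it costs? Here is what stays open. How high is the saddle point of this step, what is the reaction energy, and how far do these numbers differ from one level of theory to another?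

The saddle point and the minima on both sides were optimised at B3LYP-D3(BJ)/def2-SVP, and every other level you meet today is a single point on those structures. Unless something else is named, an energy here is an electronic energy at B3LYP-D3(BJ)/def2-SVP in the gas phase, and a barrier is counted from the minimum at the reactant end of the path. So what does the geometry's own level say? The calculation places this step at a 90.4 kcal/mol barrier in electronic energy above the minimum at the reactant end of the path at B3LYP-D3(BJ)/def2-SVP in the gas phase. Alongside it stands a reaction energy in electronic energy between the minima at the two ends of the path at B3LYP-D3(BJ)/def2-SVP in the gas phase that comes to 44.9 kcal/mol.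

Which level comes next? Take the nearest name, which drops the suffix and keeps the basis set. That single point gives a 91.4 kcal/mol barrier in electronic energy above the minimum at the reactant end of the path at B3LYP/def2-SVP//B3LYP-D3(BJ)/def2-SVP in the gas phase. For the two ends you get a reaction energy in electronic energy between the minima at the two ends of the path at B3LYP/def2-SVP//B3LYP-D3(BJ)/def2-SVP in the gas phase that comes to 45.7 kcal/mol.

Now take a level with another name and another basis set. Its single point gives a 95.9 kcal/mol barrier in electronic energy above the minimum at the reactant end of the path at M06-2X/def2-TZVP//B3LYP-D3(BJ)/def2-SVP in the gas phase. For the two ends, you now have a reaction energy in electronic energy between the minima at the two ends of the path at M06-2X/def2-TZVP//B3LYP-D3(BJ)/def2-SVP in the gas phase that comes to 47.8 kcal/mol. How far is that from where we began? Going from B3LYP-D3(BJ)/def2-SVP to M06-2X/def2-TZVP//B3LYP-D3(BJ)/def2-SVP, in electronic energy in the gas phase, raises the barrier, counted from the minimum at the reactant end of the path, by 5.5 kcal/mol.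

One name remains, with the same basis set as the last one. Here you get a 94.6 kcal/mol barrier in electronic energy above the minimum at the reactant end of the path at ωB97M-V/def2-TZVP//B3LYP-D3(BJ)/def2-SVP in the gas phase. The two ends come with a reaction energy in electronic energy between the minima at the two ends of the path at ωB97M-V/def2-TZVP//B3LYP-D3(BJ)/def2-SVP in the gas phase that comes to 49.2 kcal/mol. And the distance from where we began? Going from B3LYP-D3(BJ)/def2-SVP to ωB97M-V/def2-TZVP//B3LYP-D3(BJ)/def2-SVP, in electronic energy in the gas phase, raises the barrier, counted from the minimum at the reactant end of the path, by 4.2 kcal/mol.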